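The five-membered ring of `CC(=O)OC[C:4]1=[CH:8][C@H:9]([B:1](C)C)[CH:7]=[CH:5]1>>CC(=O)OC[C:4]1=[CH:5][C@@H:7]([B:1](C)C)[CH:9]=[CH:8]1` carries two groups. C4 bears the acetoxymethyl group, and C9 bears the dimethylboryl group through B1. C9, which also holds one hydrogen, is the one saturated ring carbon on the left side. Its ring neighbours are C8, doubly bonded to C4, and C7, doubly bonded to C5. On the right side boron stands on C7, and C9 is part of a double bond to C8. Reading the drawing from left to right, B1-C7 forms and B1-C9 breaks. C9-C8 rises to a double bond and C4-C8 drops to a single bond. C5-C4 rises to a double bond and C7-C5 drops to a single bond. As drawn, from left to right, this step is a [1,5]-sigmatropic shift of a boryl group around a cyclopentadiene ring. The two sides of this step are mirror images of one molecule, which a drawing without stereo marks does not show: the step is degenerate.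

The saddle point and the minima on both sides were optimised at B3LYP-D3(BJ)/def2-SVP in the gas phase, and every other level named here is a single point on those structures. How high is the barrier to this passage of boron around the ring? How far does that number differ from one level to another, and what does the dispersion term contribute? Here barriers are counted from the reactant at its lowest located minimum; unless something else is named they are given in electronic energy, in the gas phase, at B3LYP-D3(BJ)/def2-SVP.

The dispersion term is the natural place to begin: at B3LYP-D3(BJ)/def2-SVP, in electronic energy, the D3(BJ) dispersion term moves the barrier, counted from the reactant at its lowest located minimum, by 0.6 kcal/mol, which counts as about the same. Keeping that functional and changing the basis set gives the next case: going from B3LYP-D3(BJ)/def2-SVP to B3LYP-D3(BJ)/def2-TZVP//B3LYP-D3(BJ)/def2-SVP, in electronic energy in the gas phase, raises the barrier, counted from the reactant at its lowest located minimum, by 1.1 kcal/mol. A change of functional and basis set together comes next: going from B3LYP-D3(BJ)/def2-SVP to M06-2X/def2-TZVP//B3LYP-D3(BJ)/def2-SVP, in electronic energy in the gas phase, lowers the barrier, counted from the reactant at its lowest located minimum, by 1.4 kcal/mol. Two levels remain, and the first of them has its own basis set: going from B3LYP-D3(BJ)/def2-SVP to ωB97X-D/6-311+G(d,p)//B3LYP-D3(BJ)/def2-SVP, in electronic energy in the gas phase, moves the barrier, counted from the reactant at its lowest located minimum, by 0.2 kcal/mol, which counts as about the same. The second returns to the basis set of the optimisation: going from B3LYP-D3(BJ)/def2-SVP to ωB97X-D/def2-SVP//B3LYP-D3(BJ)/def2-SVP, in electronic energy in the gas phase, moves the barrier, counted from the reactant at its lowest located minimum, by 0.8 kcal/mol, which counts as about the same.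

Now for the barriers themselves, with the levels in that same order. For boron passing from C9 to C7, keeping the structures of the saddle point and of the minima on both sides as B3LYP-D3(BJ)/def2-SVP gave them, the barrier in electronic energy above the reactant at its lowest located minimum in the gas phase is 3.6 kcal/mol at B3LYP-D3(BJ)/def2-SVP, 4.2 kcal/mol at B3LYP/def2-SVP, 4.7 kcal/mol at B3LYP-D3(BJ)/def2-TZVP, 2.2 kcal/mol at M06-2X/def2-TZVP, 3.8 kcal/mol at ωB97X-D/6-311+G(d,p) and 2.8 kcal/mol at ωB97X-D/def2-SVP.

What separates the two sides of the step? The calculation has a reaction energy of 0.0 kcal/mol in electronic energy between the separate, relaxed molecules of the two sides at B3LYP-D3(BJ)/def2-SVP in the gas phase. A single point on those structures gives a reaction energy of 0.0 kcal/mol in electronic energy between the separate, relaxed molecules of the two sides at M06-2X/def2-TZVP//B3LYP-D3(BJ)/def2-SVP in the gas phase.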